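`O=C(c1ccco1)[C@H]1C[C@@H:1]2[CH:3]=[CH:8][C@H:2]1[N:6]=[N:9]2`

On the bridgehead carbon C1 sit N9, C3 and a methylene group. On the bridgehead carbon C2 sit N6, C8 and a ring carbon that bears a ketone, and the carbonyl carbon of that ketone carries a furan ring. N6 and N9 share a double bond, and so do C3 and C8. The whole step is drawn as `O=C(c1ccco1)[C@H]1C[C@@H:1]2[CH:3]=[CH:8][C@H:2]1[N:6]=[N:9]2>>O=C(c1ccco1)[C@H]1C[CH:1]=[CH:3][CH:8]=[CH:2]1.[N:9]#[N:6]`.

The step drawn here, read from left to right, is a retro-Diels-Alder loss of dinitrogen from the bridged adduct of an azine and an alkene or allene.

Two bonds break, C1-N9 and N6-C2. N9-N6 rises to a triple bond, and the two nitrogens leave as dinitrogen. C1-C3 rises to a double bond. C2-C8 rises to a double bond. C8-C3 drops to a single bond. The carbon ring stays closed, and the ketone stays on its ring carbon.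

From these structures the forecaster reasoned that the step should run through a single transition state with no intermediate. The forecaster expected the new triple bond to make the step strongly exothermic, and it reasoned that the transition state should then be early. The forecaster reasoned that N9-N6 was a double bond from the outset, and it expected that to keep the barrier down. The forecaster judged the ketone too remote from N6-C2 to set that bond apart from C1-N9, and it expected the two bonds to lengthen in concert.

Now to the path itself. Here the level is B3LYP-D3(BJ)/def2-SVP in the gas phase, energies are told in electronic energy and a barrier is measured from the minimum at the reactant end of the path, save where something else is named. Bond orders are Wiberg bond orders in the IAO basis.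

How many stages does the path have? The blind forecast that the path would run in one stage holds: the path has a single stage.

Where does the transition state lie? The transition state comes at 26% of the stretch of the path in which the bonds change. For C1-N9 and N6-C2, the point at 24% of the stretch of the path in which the bonds change has an electronic energy at B3LYP-D3(BJ)/def2-SVP in the gas phase of 6.7 kcal/mol above the minimum at the reactant end of the path, with 1.80 Å for C1-N9 (bond order 0.61), 1.81 Å for N6-C2 (0.61).

How far have C1-N9 and N6-C2 moved at the transition state? The blind forecast that the transition state would be early holds: the two breaking bonds have made 36% of their change in bond order at the transition state, on average: by that measure (under 40% early, over 60% late) it is early; where it lies on the way, in per cent of the stretch, is another measure.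

Do the two bonds move one after the other? The blind forecast that the two bonds would change together along the path holds: along the path N6-C2 and C1-N9 change together. In the calculation, C1-N9 is half changed at 35% of the stretch of the path in which the bonds change, and N6-C2 is half changed at 35% of that stretch.

How high is the climb? The calculation gives a 10.2 kcal/mol barrier in electronic energy above the minimum at the reactant end of the path at ωB97M-V/def2-TZVP//B3LYP-D3(BJ)/def2-SVP in the gas phase. The path itself carries a 6.7 kcal/mol barrier in electronic energy above the minimum at the reactant end of the path at B3LYP-D3(BJ)/def2-SVP in the gas phase. The blind forecast of 23.0 kcal/mol for the barrier in electronic energy above the minimum at the reactant end of the path at B3LYP-D3(BJ)/def2-SVP in the gas phase turned out 16.3 kcal/mol too high.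

What remains of C1-N9 and N6-C2 further along? There, the point at 98% of the stretch of the path in which the bonds change has an electronic energy at B3LYP-D3(BJ)/def2-SVP in the gas phase of 25.1 kcal/mol below the minimum at the reactant end of the path, with 2.52 Å for C1-N9 (bond order 0.05), 2.51 Å for N6-C2 (0.05).

From the point at 98% of that stretch the energy has 12.3 kcal/mol yet to fall to the minimum at the product end of the path. The step as a whole comes to a -37.4 kcal/mol reaction energy in electronic energy between the minima at the two ends of the path at B3LYP-D3(BJ)/def2-SVP in the gas phase.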